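Take your pencil and start with the two molecules in front of you: partner A is `[CH:7]#[C:5]Cc1cccc(Cl)c1`, which bears C5 and C7, and partner B is `C[B:2](Cl)[Cl:6]`, which bears B2 and Cl6. Look first at what sits on the reacting atoms. C7 is the end of the triple bond and carries one hydrogen. C5, its neighbour, carries a methylene group, and that group leads to a benzene ring with a chlorine atom of its own. That ring chlorine takes no part in the bonds that change. B2 carries a methyl group and two chlorine atoms, and Cl6 is one of those two.

Now write out the change: `Clc1cccc(C[C:5]#[CH:7])c1.C[B:2](Cl)[Cl:6]>>C[B:2](Cl)/[CH:7]=[C:5](/Cc1cccc(Cl)c1)[Cl:6]`. As drawn, from left to right, this step is a haloboration of an alkyne, boron and the halogen adding to one side over four centres.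

What has to happen? Two bonds form, C7-B2 and C5-Cl6, and one breaks, B2-Cl6. Boron ends up on the terminal carbon, and Cl6 ends up on the inner one. What are your open questions? Does one new bond run ahead of the other? Which partner hands over electrons?

Go to the saddle point. The bond that has to break starts out with a B2-Cl6 distance of 1.77 Å at the reactant end of the path. The optimised structure of the saddle point has lengths of 1.67 Å for C7-B2 and 2.48 Å for C5-Cl6 and 1.98 Å for B2-Cl6 at the transition state.

How far has each bond come? The charges are IAO charges and the bond orders are of Wiberg's kind, in the IAO basis, at B3LYP-D3(BJ)/def2-SVP. C7-B2 stands at 66% of its change in bond order at the transition state, while C5-Cl6 stands at 22% of its change in bond order. B2-Cl6 stands at 37% of its change in bond order. And the sequence? Along the path C5-Cl6 lags behind C7-B2, and along the path C7-B2 changes before B2-Cl6. Where does the saddle point lie between the two ends? This is a central transition state, and the path runs in one stage.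

Who gives electrons? Partner A has given up 0.35 e of charge at the transition state, and partner B has taken up 0.35 e of charge at the transition state. And the frontier orbitals? The gap from the HOMO of partner A to the LUMO of partner B at B3LYP-D3(BJ)/def2-SVP, 5.6 eV, is smaller than the gap from the HOMO of partner B to the LUMO of partner A at B3LYP-D3(BJ)/def2-SVP, 7.7 eV.

Now you can turn to energies. What follows is enthalpy at ωB97M-V/def2-TZVP on geometries from B3LYP-D3(BJ)/def2-SVP in the gas phase, with each barrier counted from the complex of the two partners, wherever nothing else is named. What does it cost to bend each partner into shape? The electronic distortion energy of partner A at B3LYP-D3(BJ)/def2-SVP in the gas phase, 17.7 kcal/mol, is smaller than that of partner B, 29.2 kcal/mol. How high is the barrier? The calculation arrives at a 17.2 kcal/mol barrier in enthalpy above the complex of the two partners at ωB97M-V/def2-TZVP//B3LYP-D3(BJ)/def2-SVP in the gas phase. Where does the step end? The path closes with a -11.8 kcal/mol reaction energy in enthalpy between the minima at the two ends of the path at ωB97M-V/def2-TZVP//B3LYP-D3(BJ)/def2-SVP in the gas phase.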